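Let us put the step on the board and read it slowly: `C[S@H+:8][Si-:5](c1cccc(F)c1)c1cccc(F)c1>>C[S:8][SiH:5](c1cccc(F)c1)c1cccc(F)c1`. On the left, S8 carries three things: a methyl group, H8 and Si5. It also bears a formal plus charge. Si5, right next to it, bears a formal minus charge and two aryl rings, each ring with a fluorine meta to the silicon. On the right, both formal charges are gone, the methyl group is still on S8, both rings are still on Si5, and the former H8 is now bonded to Si5. So S8-H8 breaks and Si5-H8 forms, and H8 moves between two atoms that are bonded to each other on both sides of the arrow.

The step drawn here, read from left to right, is a shift of a hydrogen from sulfur to silicon in the Lewis adduct of a silylene with a single thiol molecule, the second half of the insertion into the S-H bond, computed in the gas phase.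

We want the height of this shift, and we want to see how far that height differs from level to level. The saddle point and the minima on both sides were optimised at B3LYP-D3(BJ)/def2-SVP, and every other level on our board is a single point on those geometries. Here the level is B3LYP-D3(BJ)/def2-SVP in the gas phase, energies are told in electronic energy and a barrier is measured from the reactant at its lowest located minimum, save where something else is named. Two questions stand open. What does going from the geometry's own level to each other level do to the barrier? And how high is the barrier at each of them?

We take B3LYP/def2-SVP and then M06-2X/def2-TZVP, where functional and basis set both carry new names. As the calculation has it, in electronic energy in the gas phase, the change from B3LYP-D3(BJ)/def2-SVP to B3LYP/def2-SVP//B3LYP-D3(BJ)/def2-SVP lowers the barrier, counted from the reactant at its lowest located minimum, by 2.0 kcal/mol. For our second name, the computed result is that in electronic energy in the gas phase, the change from B3LYP-D3(BJ)/def2-SVP to M06-2X/def2-TZVP//B3LYP-D3(BJ)/def2-SVP raises the barrier, counted from the reactant at its lowest located minimum, by 2.3 kcal/mol.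

Now for the heights themselves, in that order, with the geometry's own level at the head of the list. In the calculation, level after level on the same structures (the saddle point and the minima on both sides, from B3LYP-D3(BJ)/def2-SVP), the barrier in electronic energy above the reactant at its lowest located minimum in the gas phase reads 13.4 kcal/mol at B3LYP-D3(BJ)/def2-SVP, 11.4 kcal/mol at B3LYP/def2-SVP and 15.7 kcal/mol at M06-2X/def2-TZVP.

And what of the whole step, from the structure on the left to the structure on the right? The calculation finds a reaction energy that comes to -46.8 kcal/mol between the reactant and the product, each at its lowest located minimum, in electronic energy at B3LYP-D3(BJ)/def2-SVP in the gas phase. Next comes a reaction energy that comes to -49.5 kcal/mol between the reactant and the product, each at its lowest located minimum, in electronic energy at B3LYP/def2-SVP//B3LYP-D3(BJ)/def2-SVP in the gas phase. Beside it stands a reaction energy that comes to -48.4 kcal/mol between the reactant and the product, each at its lowest located minimum, in electronic energy at M06-2X/def2-TZVP//B3LYP-D3(BJ)/def2-SVP in the gas phase.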